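`C1C[CH:2]1[C:3]#[N:8]`

What has to happen to the atoms? C3-C2 breaks and N8-C2 forms, as the labelled reaction `C1C[CH:2]1[C:3]#[N:8]>>C1C[CH:2]1[N+:8]#[C-:3]` displays. C2 is a ring carbon of the cyclopropane, C3 and N8 are the two atoms of the cyano group, and the three reacting atoms form a ring of three at the transition state. The product holds the same two atoms turned round, with N8 attached to C2 and a formal negative charge on C3.

What is changed between the two reactions? In `[N:8]#[C:3][CH:2]1CC1` C2 bears a hydrogen; in `C[C:2]1([C:3]#[N:8])CC1` it bears a methyl group. The varied group stands directly on C2, an atom that takes part in both changing bonds. How high is the climb in each case, and does the methyl group move it? What happens to the charge on C2? Where does each step end?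

An energy needs its convention: barriers are counted from the minimum at the reactant end of the path; unless something else is named they are given in electronic energy, in the gas phase, at ωB97M-V/def2-TZVP//B3LYP-D3(BJ)/def2-SVP. With that settled, the calculation gives the effect of the swap: from the hydrogen member to the methyl member the barrier in electronic energy above the minimum at the reactant end of the path at ωB97M-V/def2-TZVP//B3LYP-D3(BJ)/def2-SVP in the gas phase goes down by 1.8 kcal/mol, from 61.4 kcal/mol to 59.6 kcal/mol.

Now the two transition states, and again a convention is needed: charges are IAO charges and bond orders are Wiberg bond orders in the IAO basis, at B3LYP-D3(BJ)/def2-SVP. C2 gives up its bond to C3. How far has that bond gone? According to the calculation, the share of its change in bond order that C3-C2 has made at the transition state of the hydrogen member, 41%, and the share of its change in bond order that C2-C3 has made at the transition state of the methyl member, 44%, are about the same. The bond to N8 is the next thing to know, and the calculation finds that the share of its change in bond order that N8-C2 has made at the transition state of the hydrogen member, 40%, and the share of its change in bond order that C2-N8 has made at the transition state of the methyl member, 40%, are about the same. As to the place of the saddle point along the path, the transition state is central in both members.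

What charge sits on the atom that carries the varied group? The calculation finds that the charge on C2 at the transition state of the hydrogen member, -0.03 e, is more negative than that at the transition state of the methyl member, 0.13 e. And the two atoms of the migrating group? For the carbon, the charge on C3 at the transition state of the hydrogen member, -0.08 e, and that at the transition state of the methyl member, -0.10 e, are about the same; for the nitrogen, the charge on N8 at the transition state of the hydrogen member, -0.18 e, and that at the transition state of the methyl member, -0.19 e, are about the same.

Where does the step end? In the calculation, the reaction energy in electronic energy between the minima at the two ends of the path at ωB97M-V/def2-TZVP//B3LYP-D3(BJ)/def2-SVP in the gas phase for the hydrogen member, 21.5 kcal/mol, is higher than that for the methyl member, 20.2 kcal/mol.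

One thing remains to be known: what the geometry's own level says of the climbs. For the parent compound the calculation gives a barrier of 65.8 kcal/mol in electronic energy above the minimum at the reactant end of the path at B3LYP-D3(BJ)/def2-SVP in the gas phase for the hydrogen member. For its partner it gives a barrier of 64.0 kcal/mol in electronic energy above the minimum at the reactant end of the path at B3LYP-D3(BJ)/def2-SVP in the gas phase for the methyl member.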